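`C[C@@H:8]1[CH:2]=[C:6](Oc2ccccc2)[CH2:4][C:3](=O)[O:9]1`

A methyl group sits on C8, which also bears the ring oxygen O9, and a phenoxy group sits on C6, which is double-bonded to C2. C4 is a methylene group between C6 and the carbonyl carbon C3. The ring as drawn has six members and contains an ester group. Drawn in full, the step is `C[C@@H:8]1[CH:2]=[C:6](Oc2ccccc2)[CH2:4][C:3](=O)[O:9]1>>C/[CH:8]=[CH:2]\[C:6](Oc1ccccc1)=[CH2:4].O=[C:3]=[O:9]`. The step drawn here, read from left to right, is a retro-hetero-Diels-Alder loss of carbon dioxide from a 3,6-dihydro-2-pyranone to a diene. C4-C3 and C8-O9 break. C4-C6, C2-C8 and O9-C3 each rise to a double bond, and C6-C2 drops to a single bond.

The forecaster reasoned that no intermediate could form, so the path should have one stage and one barrier. The forecaster argued that stretching C8-O9 would place cationic charge on an allylic unit spanning C8, C2 and C6. The methyl group and above all the phenoxy oxygen should stabilize that charge. Stretching C4-C3 would put charge on atoms that could stabilize it less, so C8-O9 should change before C4-C3. The forecaster judged that the transition state would be central, with both bonds stretched and the diene conjugation partly formed. The forecaster thought that the methyl and phenoxy groups would lower the barrier by easing the cost of that charge separation.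

Energies are given in electronic energy at B3LYP-D3(BJ)/def2-SVP in the gas phase, unless something else is named, and a barrier is counted from the minimum at the reactant end of the path. Charges are IAO charges and bond orders are Wiberg bond orders in the IAO basis. The bonds to watch are C8-O9 and C4-C3. At the saddle point, 49% into the stretch of the path in which the bonds change, the electronic energy at B3LYP-D3(BJ)/def2-SVP in the gas phase stands at 34.7 kcal/mol above the minimum at the reactant end of the path; C4-C3 is 1.68 Å long (bond order 0.72), C8-O9 is 2.27 Å long (0.22). The climb comes out as a barrier of 34.7 kcal/mol in electronic energy above the minimum at the reactant end of the path at B3LYP-D3(BJ)/def2-SVP in the gas phase. Beside it stands a barrier of 40.8 kcal/mol in electronic energy above the minimum at the reactant end of the path at ωB97M-V/def2-TZVP//B3LYP-D3(BJ)/def2-SVP in the gas phase. As to the height of the climb, the blind forecast of 33.0 kcal/mol for the barrier in electronic energy above the minimum at the reactant end of the path at B3LYP-D3(BJ)/def2-SVP in the gas phase was 1.7 kcal/mol too low, which counts as a hit.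

Where does the transition state lie? The transition state comes at 49% of the stretch of the path in which the bonds change. The blind forecast that the transition state would be central holds: judged by how far the bond changes have come, the transition state is central.

Do C8-O9 and C4-C3 change together or one after the other? At the transition state, C4-C3 is less advanced than C8-O9. C8-O9 reaches half of its change at 33% of the stretch of the path in which the bonds change, and C4-C3 reaches half of its change at 67% of that stretch. The blind forecast that C8-O9 would change before C4-C3 along the path holds: along the path C4-C3 lags behind C8-O9. For the shape of the path, the forecast that the path would run in one stage holds: the path has a single stage.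

Back to C4-C3 and C8-O9: 97% into the stretch of the path in which the bonds change, the electronic energy at B3LYP-D3(BJ)/def2-SVP in the gas phase stands at 15.2 kcal/mol above the minimum at the reactant end of the path; C4-C3 is 2.33 Å long (bond order 0.11), C8-O9 is 2.69 Å long (0.01). The point at 97% of that stretch is not the path's end: its energy stands 15.5 kcal/mol above the minimum at the product end of the path. The calculation gives a reaction energy in electronic energy between the minima at the two ends of the path at B3LYP-D3(BJ)/def2-SVP in the gas phase that comes to -0.3 kcal/mol.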